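What the forecaster saw first was `Cc1ccc(-[c:8]2[n:7][s:5][c:4](=O)[o:3]2)s1>>Cc1ccc([C:8]#[N+:7][S-:5])s1.O=[C:4]=[O:3]`. The forecaster reasoned that the five-membered ring would come apart across two bonds at once. The step drawn here, read from left to right, is a loss of carbon dioxide from a 1,3,4-oxathiazol-2-one to a nitrile sulfide.

What can be read off the drawing before anything is computed? The ring holds C8, N7, S5, C4 and O3. C4 carries the carbonyl oxygen, and C8 carries the methylthiophene ring. Two bonds break, C8-O3 and S5-C4. On the right, C8 and N7 share a triple bond, N7 bears a positive formal charge and S5 a negative one, and C4 leaves with both its oxygens as carbon dioxide.

That drawing leaves several things open, and the first is how far each breaking bond should stretch at the transition state. The forecaster judged S5-C4 to be the weaker of the two. It reasoned that this bond, joining sulfur to a carbonyl carbon, should stretch the further. The forecaster argued that C8-O3 would be the stronger bond, and that it would stretch less.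

How high should the climb be? The forecaster assumed that the thiophene ring would ease it by delocalising the developing dipole, and that opening a ring to reach a dipole would still be costly.

Where on the path should the saddle point lie? The forecaster reasoned that the two sides would end close together in free energy once the split into two molecules was counted. The forecaster concluded that the transition state should be central, neither clearly early nor clearly late.

To test any of this, the terms have to be fixed. Energies are given in free energy (low modes after Grimme, 1 atm) at B3LYP-D3(BJ)/def2-SVP in the gas phase, unless something else is named, and a barrier is counted from the reactant at its lowest located minimum.

How high, then, is the climb? The calculation finds a barrier of 30.4 kcal/mol in free energy (low modes after Grimme, 1 atm) above the reactant at its lowest located minimum at B3LYP-D3(BJ)/def2-SVP in the gas phase. The blind forecast of 31.0 kcal/mol for the barrier in free energy (low modes after Grimme, 1 atm) above the reactant at its lowest located minimum at B3LYP-D3(BJ)/def2-SVP in the gas phase came out 0.6 kcal/mol too high, which counts as a hit.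

A height alone leaves the geometry open, and the two breaking bonds are the next thing to ask about, each from its starting length. The optimised reactant has a C8-O3 distance of 1.37 Å at the reactant end of the path, and the saddle point has a C8-O3 distance of 2.05 Å at the transition state. The forecast of 1.90 Å for C8-O3 came out 0.15 Å too short, which counts as a hit.

The other bond needs the same two points. The ring starts from an S5-C4 distance of 1.79 Å at the reactant end of the path and reaches an S5-C4 distance of 2.19 Å at the transition state. The forecast of 2.35 Å for S5-C4 came out 0.16 Å too long. The guess that S5-C4 would stretch the further does not hold: C8-O3 has lengthened more.

How far has each bond travelled on its way to the products? Two distances between different atoms need a common measure for that. By bond order is meant the Wiberg bond order in the IAO basis, by charge the IAO charge. At the saddle point the computed structure has C8-O3 with a bond order of 0.27 at the transition state and S5-C4 with a bond order of 0.53. Next to them stand C8-N7 with a bond order of 2.19 and C4-O3 with a bond order of 1.54. As a share of the whole path, C8-O3 has made 74% of its change in bond order. For the partner bond, S5-C4 has made 49% of its change in bond order. The two breaking bonds have made 62% of their change in bond order on average.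

The blind forecast that the transition state would be central does not hold: this is a late transition state. For steps of this kind the more reliable ωB97M-V/def2-TZVP puts the barrier about 8 kcal/mol higher than B3LYP-D3(BJ)/def2-SVP does.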